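`C[C:6](C)(O[C:7](O)=[O:5])[C:8](=O)O`

The bonds at stake are C6-C7 and C8-O5 on the making side, C6-C8 on the breaking side, and the double bond C7-O5, all in this reaction: `C[C:6](C)(O[C:7](O)=[O:5])[C:8](=O)O>>C[C:6]1(C)O[C:7]1(O)[O:5][C:8](=O)O`. The steps of one class all share one pattern of changing bonds between the same elements; in this step a carbon-carbon bond forms, a carbon-oxygen bond forms, a carbon-carbon bond breaks and a carbon-oxygen double bond becomes a single bond; the members are steps that start from one molecule, taken from two public data sets and computed anew. The class takes in which changing bonds share an atom and leaves out all else in a structure; in size the members go up to 10 non-hydrogen atoms.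

The starting molecule is a carboxylic acid whose alpha carbon, C6, carries two methyl groups and an oxygen. That oxygen links C6 to C7, the carbon of a carbonic acid monoester group, and C7 also holds a hydroxyl group and the carbonyl oxygen O5. C8 is the acid carbon, with its own carbonyl oxygen and hydroxyl group, and its one link to the rest of the molecule is C6-C8.

In the step, C6-C8 breaks and C8 takes O5 as its new partner: C8-O5 forms. C6 takes C7 as its new partner: C6-C7 forms. C7-O5 drops to a single bond. At the saddle point, C6, C7, O5 and C8 form a ring of four atoms.

The product holds a three-membered ring, an epoxide, made of C6, C7 and the linking oxygen. Beside its two ring neighbours, C7 now bears its hydroxyl group and O5. O5 bridges C7 and C8, and C8 is now the carbon of a new carbonic acid monoester group.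

B3LYP-D3(BJ)/def2-SVP, gas phase, for energies, geometries and harmonic frequencies alike; in this class one molecule passes through the saddle point, and both barriers count from the minimum at the reactant end of the path. The energy that vibrations keep at absolute zero, the zero-point energy, differs between starting point and saddle point: that difference is added to the electronic barrier. A correction of -2.7 kcal/mol leads from this step's barrier of 94.9 kcal/mol in electronic energy to 92.2 kcal/mol with zero-point energy. -2.3 kcal/mol is the median correction over 118 of the class's steps, and -3.8 kcal/mol to -1.5 kcal/mol holds four in five of them; the step told here lies inside that range. With 2.3 kcal/mol taken off, the electronic barrier met the barrier with zero-point energy within 1.5 kcal/mol in at least four of five counted steps; the same serves for a further step of the class. Here: 92.6 kcal/mol with the median correction, 92.2 kcal/mol by the calculation: 0.4 kcal/mol apart, inside the margin.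

How often such an estimate holds was counted on some computed cases of the class; for further cases it may hold less often.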